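Student: How high is the barrier when this hydroxy ketone ring opens to a ketene, and what does the saddle point look like?

Let me begin with what a forecaster had in hand and what was hidden. It saw the two drawn structures, `O=C1CC[C@@H]1O` going to `O=C=CCCO`, the bonds that change, and the method that was going to be used. It saw no energy, no length and no bond order. With labels the step is `O=[C:4]1[CH2:1]C[C@@H:2]1O>>O=[C:4]=[CH:1]C[CH2:2]O`.

Read the drawing yourself before we go on. The reactant is a ring of four carbons. C4 is the carbonyl carbon, C1 is the neighbouring methylene carbon that carries H1, and C2 is the ring carbon on the other side of C4 that carries the hydroxyl group. C2-C4 breaks, and that opens the ring. C1-H1 breaks and C2-H1 forms, so the hydrogen ends up on the carbon with the hydroxyl group. C1-C4 rises to a double bond, which gives the ketene end of the open chain. The reacting atoms C1, H1, C2 and C4 make up a ring of four atoms at the saddle point.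

Now the forecast. The forecaster reasoned that the hydrogen would have to cross a tight ring on an awkward trajectory. It thought that such a shift should cost more than the same kind of fragmentation through a roomier ring. The forecaster argued that the hydroxyl group could feed electron density to C2 as that carbon lets go of C4, and that the growing ketene and the opening of the small ring should also help. It expected the cost of breaking two bonds at once to remain, and it guessed its barrier from that. For the geometry, the forecaster reasoned that ring opening and ketene formation should be underway before the hydrogen could finish its move, so it expected a substantially stretched C2-C4. It pictured H1 as roughly shared between C1 and C2, with the new bond to C2 partly made. The forecaster concluded that the saddle point would lie near the middle of the path.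

Now the calculation, one question at a time, geometry before energy. Start with the ring bond. In the optimised reactant we find C2-C4 at 1.53 Å at the reactant end of the path, and the saddle point has C2-C4 at 1.86 Å at the transition state. On that distance, the forecast of 2.10 Å for C2-C4 came out 0.24 Å too long.

Next, the hydrogen. It starts from C1-H1 at 1.10 Å at the reactant end of the path. The optimised saddle point shows C1-H1 at 1.71 Å at the transition state and C2-H1 at 1.94 Å. The forecast of 1.50 Å for C2-H1 came out 0.44 Å too short.

How far has each bond come at that point? A word on terms: by bond order is meant the Wiberg bond order in the IAO basis, by charge the IAO charge, at B3LYP-D3(BJ)/def2-SVP. For the bond that the hydrogen leaves, C1-H1 has covered 74% of the way to its product bond order at the transition state. For the ring bond, C2-C4 has covered 44% of the way to its product bond order, and for the new bond, C2-H1 has covered 5% of the way to its product bond order. The motion across the top has a single imaginary frequency of 963i cm-1, and of the stretching of the three forming and breaking bonds in the imaginary mode, C1-H1 makes up 64%. Averaged over the bonds, the three forming and breaking bonds have made 41% of their change in bond order on average at the transition state. As to where the saddle point lies, the blind forecast that the transition state would be central holds: the saddle point is central.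

That leaves your question about the height. The convention comes before the number: energies are given in electronic energy at ωB97M-V/def2-TZVP//B3LYP-D3(BJ)/def2-SVP in the gas phase, unless something else is named, and a barrier is counted from the minimum at the reactant end of the path. The two ends of the path are separated by a 4.8 kcal/mol reaction energy in electronic energy between the minima at the two ends of the path at ωB97M-V/def2-TZVP//B3LYP-D3(BJ)/def2-SVP in the gas phase. For the climb the computed result is a barrier of 81.5 kcal/mol in electronic energy above the minimum at the reactant end of the path at ωB97M-V/def2-TZVP//B3LYP-D3(BJ)/def2-SVP in the gas phase. Set beside that number, the blind forecast of 56.0 kcal/mol for the barrier in electronic energy above the minimum at the reactant end of the path at ωB97M-V/def2-TZVP//B3LYP-D3(BJ)/def2-SVP in the gas phase came out 25.5 kcal/mol too low.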